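`Fc1ccccc1[C:4]#[N+:1][O-:5].CC/[CH:8]=[CH:9]/C=O`

What has to be known before a barrier can be quoted for this step? Begin with the ring: at the saddle point the reacting atoms C4, N1, O5, C9 and C8 form a ring of five atoms, with the aldehyde carbonyl group s-cis to the reacting C8-C9 double bond. The whole step is `Fc1ccccc1[C:4]#[N+:1][O-:5].CC/[CH:8]=[CH:9]/C=O>>CC[C@H:8]1[C:4](c2ccccc2F)=[N:1][O:5][C@@H:9]1C=O`.

Which molecule brings which atoms? The first, `Fc1ccccc1[C:4]#[N+:1][O-:5]`, carries C4, N1 and O5 in a row, with a positive formal charge on N1, a negative one on O5, and the fluorophenyl group on C4. The second, `CC/[CH:8]=[CH:9]/C=O`, carries C8 and C9, with an ethyl group on C8 and the aldehyde group on C9. Which bonds have to change to reach `CC[C@H:8]1[C:4](c2ccccc2F)=[N:1][O:5][C@@H:9]1C=O`? C4-C8 forms and O5-C9 forms. C4-N1 goes from a triple to a double bond as drawn. C8-C9 drops to a single bond.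

Where do the geometries come from? The saddle point and the minima on both sides were optimised at B3LYP-D3(BJ)/def2-SVP in the gas phase; each of the other levels is a single point on those structures. Two things are then open. How high is the barrier at the level of the geometries? By how much does that number differ when the same structures are evaluated at another level?

A convention is needed before any energy can be read: energies are given in electronic energy at B3LYP-D3(BJ)/def2-SVP in the gas phase, unless something else is named, and a barrier is counted from the separated molecules.

The shifts come before the barriers, and the levels are taken in the order of their basis sets. What does the first change of level do? In the calculation, going from B3LYP-D3(BJ)/def2-SVP to B3LYP/6-31G(d)//B3LYP-D3(BJ)/def2-SVP, in electronic energy in the gas phase, raises the barrier, counted from the separated molecules, by 7.0 kcal/mol. And the second change of level? Here, going from B3LYP-D3(BJ)/def2-SVP to B3LYP/def2-SVP//B3LYP-D3(BJ)/def2-SVP, in electronic energy in the gas phase, raises the barrier, counted from the separated molecules, by 8.8 kcal/mol.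

What are the barriers themselves? At the level of the geometries, the step has an 8.1 kcal/mol barrier in electronic energy above the separated molecules at B3LYP-D3(BJ)/def2-SVP in the gas phase. The first single point yields a 15.1 kcal/mol barrier in electronic energy above the separated molecules at B3LYP/6-31G(d)//B3LYP-D3(BJ)/def2-SVP in the gas phase. For the remaining level the result is a 16.9 kcal/mol barrier in electronic energy above the separated molecules at B3LYP/def2-SVP//B3LYP-D3(BJ)/def2-SVP in the gas phase.

What separates the two sides of the equation, taken in the same order? The geometry's own level gives a reaction energy of -38.8 kcal/mol in electronic energy between the separate, relaxed molecules of the two sides at B3LYP-D3(BJ)/def2-SVP in the gas phase. Next stands a reaction energy of -33.2 kcal/mol in electronic energy between the separate, relaxed molecules of the two sides at B3LYP/6-31G(d)//B3LYP-D3(BJ)/def2-SVP in the gas phase. The remaining single point comes to a reaction energy of -29.7 kcal/mol in electronic energy between the separate, relaxed molecules of the two sides at B3LYP/def2-SVP//B3LYP-D3(BJ)/def2-SVP in the gas phase. Outside that comparison, ωB97M-V/def2-TZVP, which benchmarks usually find more accurate, gives this step a reaction energy of -45.9 kcal/mol on the same geometries. ωB97M-V/def2-TZVP also gives this step a barrier of 13.1 kcal/mol, though it may overshoot there.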